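Start with the bonds that have to be made and broken, and read them off the labelled atoms of `COc1cccc([C@H:4]2[CH:6]=[CH:7][CH2:8][S@:2](=O)[O:9]2)c1>>COc1cccc(/[CH:4]=[CH:6]\[CH:7]=[CH2:8])c1.O=[S:2]=[O:9]`. As drawn, from left to right, this step is a retro-hetero-Diels-Alder loss of sulfur dioxide from a sultine to a diene.

What stands on the left? One molecule, the sultine, with a six-membered ring of C4, C6, C7, C8, S2 and O9. C4 is a stereocentre and bears an aryl ring with a methoxy group in the meta position. S2 is a stereocentre too, and it carries a second oxygen, outside the ring and doubly bonded. C8 is a methylene group, and the ring's carbon-carbon double bond joins C6 and C7.

Which bonds are gone on the right? C8-S2 breaks. C4-O9 breaks. Both are ring bonds, and the ring comes apart into two pieces. Which bonds are new? No two atoms that stand apart on the left are bonded on the right, and the remaining changes lie between atoms that are already joined. C6-C4 rises to a double bond. C8-C7 rises to a double bond. C7-C6 drops to a single bond. O9-S2 rises to a double bond.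

What stands on the right, then? Two molecules. One is the diene, a chain of C4, C6, C7 and C8, with the aryl ring on C4 and a methylene end at C8. Its aryl ring and C7 are drawn cis across the new double bond at C4. The other is sulfur dioxide, built around S2. Neither C4 nor S2 is a stereocentre on this side.

In this class one molecule becomes two; everything here is at B3LYP-D3(BJ)/def2-SVP in the gas phase, the geometries and harmonic frequencies too; a reaction energy here is the product side's energy less the reactant side's, taken between the separate, relaxed molecules of the two sides; free energies are for ideal gases at 298.15 K, each species at 1 atm. This step's reaction energy is 12.7 kcal/mol in electronic energy and -2.9 kcal/mol in free energy: a correction of -15.6 kcal/mol. One molecule ends as two, so vibration has turned into free motion: the entropy term alone comes to -13.5 kcal/mol; the remaining -2.1 kcal/mol of the correction comes from zero-point energy and thermal enthalpy. Over 8,144 computed steps of every class in which one molecule becomes two (up to 24 non-hydrogen atoms), the median correction is -15.1 kcal/mol, four in five from -17.1 kcal/mol to -13.3 kcal/mol; so a step of no known class is estimated by its electronic reaction energy less 15.1 kcal/mol, with 2.0 kcal/mol as the margin. The margin is too narrow for some kinds of splitting, though, which take off about 18 kcal/mol. Within the class, over 326 counted steps, the correction has its median at -16.3 kcal/mol; -17.0 kcal/mol to -15.7 kcal/mol holds four of five; the step told here stands over that range. The reaction energy in free energy of a further step of this class is estimated by its electronic reaction energy less 16.3 kcal/mol, the margin being 0.7 kcal/mol, as far as that range reaches from the median; the margins told here describe the correction's spread, not the reaction energy's accuracy. For this step the count of molecules alone leads to -2.4 kcal/mol, the calculation to -2.9 kcal/mol: a gap of 0.5 kcal/mol, inside the count's margin of 2.0 kcal/mol. Worked with the class's median, 12.7 kcal/mol less 16.3 kcal/mol comes to -3.6 kcal/mol, 0.7 kcal/mol from the computed -2.9 kcal/mol, inside the class's margin of 0.7 kcal/mol; on this step the rule by the count of molecules is the closer of the two; a step beyond the end of the class's range that lies nearer the median can still lie inside the class's margin, which is that range's longer side. Oxidised sulfur needs a larger basis than def2-SVP. B3LYP-D3(BJ)/def2-SVP puts this step's electronic reaction energy too high: on the same geometries ωB97M-V/def2-TZVP gives +8.7 kcal/mol.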